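`F/[CH:10]=[C:4](c1ccccc1)/[CH:8]=[CH:5]\[CH:9]=[CH:7]/[CH3:2]`

Start with the two ends of the chain. At one end C10 carries a fluorine and one hydrogen, and its neighbour C4 carries a phenyl group; at the other end C2 is a plain methyl group on C7. With its atoms labelled, the step is `F/[CH:10]=[C:4](c1ccccc1)/[CH:8]=[CH:5]\[CH:9]=[CH:7]/[CH3:2]>>F[CH2:10]/[C:4](c1ccccc1)=[CH:8]\[CH:5]=[CH:9]/[CH:7]=[CH2:2]`. As drawn, from left to right, this step is a [1,7]-sigmatropic hydrogen shift.

The reactant `[CH3:2]\[CH:7]=[CH:9]/[CH:5]=[CH:8]\[C:4](=[CH:10]\F)c1ccccc1` is an open chain of seven carbons, C10, C4, C8, C5, C9, C7 and C2 in that sequence, with three double bonds in alternation: C10-C4, C8-C5 and C9-C7. As drawn, C4 and C9 stand cis across C8-C5, and C5 and C2 stand cis across C9-C7. The fluorine on C10 stands cis to the phenyl group on C4, which leaves the hydrogen on C10 cis to C8. The inner carbons C8, C5, C9 and C7 each carry one hydrogen on both sides of the arrow.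

The methyl carbon C2 holds three hydrogens, and one of them, H2, changes partner. The H2-C2 bond breaks and the H2-C10 bond forms. Every bond of the chain between these two end carbons changes its order. C2-C7 rises to a double bond, C7-C9 drops to a single bond, C9-C5 rises to a double bond, C5-C8 drops to a single bond, C8-C4 rises to a double bond, and C4-C10 drops to a single bond. The fluorine stays on C10 and the phenyl group stays on C4. New in the product `[CH2:2]=[CH:7]/[CH:9]=[CH:5]\[CH:8]=[C:4](/[CH2:10]F)c1ccccc1` are a fluoromethyl group on C4, with C10 now bearing the fluorine and two hydrogens, and a terminal methylene at C2, which now bears two hydrogens and a double bond to C7.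

In this class one molecule passes through the saddle point; level, geometries and harmonic frequencies: B3LYP-D3(BJ)/def2-SVP, gas phase; both barriers count from the reactant at its lowest located minimum. The energy that vibrations keep at absolute zero, the zero-point energy, differs between starting point and saddle point: that difference is added. The barrier goes from 22.9 kcal/mol in electronic energy to 20.6 kcal/mol with zero-point energy: by -2.3 kcal/mol. Four in five of 333 counted reactions of the class show a correction from -3.0 kcal/mol to -2.2 kcal/mol, median -2.6 kcal/mol. Among these reactions a correction of -2.6 kcal/mol brought the electronic barrier to the one with zero-point energy, within a margin of 0.4 kcal/mol, in at least four cases in five. Here: 22.9 kcal/mol less 2.6 kcal/mol leaves 20.3 kcal/mol, against 20.6 kcal/mol computed: 0.3 kcal/mol apart, inside the margin.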